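`CC(=O)[CH:9]=[N+:1]=[N-:6].COC(=O)C[C:8]#[CH:5]>>COC(=O)C[C:8]1=[CH:5][N:6]=[N:1][C@H:9]1C(C)=O`

`[CH2:9]=[N+:1]=[N-:6].COC(=O)C[C:8]#[CH:5]>>COC(=O)C[C:8]1=[CH:5][N:6]=[N:1][CH2:9]1`

As drawn, from left to right, either reaction is a 1,3-dipolar cycloaddition of a diazo compound to an alkyne.

The alkyne stays the same in both reactions. It is a terminal alkyne: C5 is the end carbon with its hydrogen, and C8 is the inner carbon, which carries a methylene leading on to a methyl ester. The diazo unit stays the same as well, a chain of three atoms, C9, N1 and N6, drawn with a positive charge on N1 and a negative charge on N6. In both reactions two new bonds form, C9-C8 and N6-C5, and the drawing shows no bond breaking outright. The C8-C5 triple bond drops to a double bond, and C9-N1 drops to a single bond. The one group that changes sits on C9. In the acetyl member C9 carries an acetyl group and one hydrogen; in the hydrogen member the diazo compound is diazomethane, and a second hydrogen stands where the acetyl group stood. The changed group is therefore attached directly to a reacting atom, one that gains a bond. Each product is a ring of five atoms, C9, N1, N6, C5 and C8, with double bonds at N1-N6 and C8-C5 and the ester side chain on C8. C9 is a stereocentre in the acetyl member's product and a ring methylene in the hydrogen member's.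

No lower barrier is named where the two lie within 1.0 kcal/mol; the zero of both barriers is the separated molecules; the kind of energy and the medium stay the same throughout: electronic energy, in the gas phase; both levels use one set of geometries, optimised at B3LYP-D3(BJ)/def2-SVP.

At B3LYP-D3(BJ)/def2-SVP the barrier is 10.8 kcal/mol for the acetyl member and 12.1 kcal/mol for the hydrogen member; between the two lies a gap of 1.3 kcal/mol, the acetyl member being the lower.

At B3LYP-D3(BJ)/def2-TZVP the calculation gives 15.1 kcal/mol for the acetyl member and 14.8 kcal/mol for the hydrogen member, a gap of 0.3 kcal/mol: too close to call.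

The change from B3LYP-D3(BJ)/def2-SVP to B3LYP-D3(BJ)/def2-TZVP moves the acetyl member's barrier by +4.3 kcal/mol and the hydrogen member's by +2.7 kcal/mol; the gap between the two, counted as the hydrogen member's barrier less the acetyl member's, changes from +1.3 kcal/mol to -0.3 kcal/mol, by 1.6 kcal/mol.

Across 407 counted pairs of 380 reactions in this class, 2.5 kcal/mol is the median size of a barrier's move and 0.4 kcal/mol that of a gap's; eight of ten gaps move by 1.0 kcal/mol or less; the order that is called at B3LYP-D3(BJ)/def2-SVP, in 282 pairs, stands at B3LYP-D3(BJ)/def2-TZVP in 247, is turned round in 1 and is too close to call in 34; this pair is among those counted.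

Where a further pair of the class comes in, the gap at B3LYP-D3(BJ)/def2-SVP carries over to B3LYP-D3(BJ)/def2-TZVP as it is, within 1.0 kcal/mol in eight cases of ten; the barriers themselves move at least twice as far: 2.5 kcal/mol in the median against 0.4 kcal/mol; what is counted is what the change of level does to a pair's gap, not the error of either level.

This pair's own move of the gap, 1.6 kcal/mol, lies beyond the 1.0 kcal/mol that covers eight cases of ten; the order of the two is called at B3LYP-D3(BJ)/def2-SVP and too close to call at B3LYP-D3(BJ)/def2-TZVP.

How often such an estimate holds was counted on some computed cases of the class; for further cases it may hold less often.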